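Look at what sits on the reacting atoms in `CO[B:3](OC)[CH2:8]/[CH:1]=[CH:2]/C.C[CH:4]=[O:9]>>CO[B:3](OC)[O:9][C@H:4](C)[C@@H:2](C)[CH:1]=[CH2:8]`. As drawn, from left to right, this step is an allylboration of an aldehyde. What does boron carry? B3 bears two methoxy groups and the methylene carbon C8. What stands next to C8? You find C1, joined by a double bond to C2, and C2 carries a methyl group and one hydrogen. The other molecule is the aldehyde: C4 bears a methyl group and a hydrogen and is double-bonded to O9. Which bonds must change? C2-C4 forms and B3-O9 forms, while C8-B3 breaks. Along the carbon chain, C2-C1 drops to a single bond and C1-C8 rises to a double bond, and in the aldehyde O9-C4 drops to a single bond. What is new in the product? C2 and C4 are joined, and each is now a stereocentre. C4 carries O9, which links it to B3, and B3 now bears three oxygens. C2 carries its methyl group and a vinyl group made up of C1 and C8. Both barriers are electronic energies in the gas phase, counted from the separated molecules, on geometries from B3LYP-D3(BJ)/def2-SVP. This step's numbers are for its boat transition state. This step's barrier reads 7.3 kcal/mol at B3LYP-D3(BJ)/def2-SVP and 13.9 kcal/mol at B3LYP-D3(BJ)/def2-TZVP, a move by +6.6 kcal/mol. Computed alike, 56 steps of its class show a median move of +6.6 kcal/mol; between +5.6 kcal/mol and +8.1 kcal/mol fall eight of ten moves: this step lies inside that span. What carries over to a next step computed alike is the barrier at B3LYP-D3(BJ)/def2-SVP plus the class's median, with an allowance of 1.5 kcal/mol, as an estimate of the barrier at B3LYP-D3(BJ)/def2-TZVP: eight of ten or more of the steps counted came within the allowance. This step's own barriers, 7.3 kcal/mol at B3LYP-D3(BJ)/def2-SVP and 13.9 kcal/mol at B3LYP-D3(BJ)/def2-TZVP, differ by 6.6 kcal/mol; the median puts the sum at 13.9 kcal/mol, a distance of 0.0 kcal/mol: within the allowance. This step is itself among the 56 steps counted.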